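Straight off the drawing of `CO[C:4]1=[C:1](F)[CH2:7][O:2][C:6](=O)[CH2:5]1>>CO[C:4]([C:1](F)=[CH2:7])=[CH2:5].O=[C:6]=[O:2]`: a methoxy group sits on C4, a fluorine sits on C1, and these two carbons share the ring double bond. Right next to them are two methylene carbons, C5 joined to C4 and C7 joined to C1. The reactant is a cyclic ester with six atoms in its ring, one of them oxygen. C6 is the carbonyl carbon of that ester, bonded to C5 on one side and to the ring oxygen O2 on the other, and O2 links C6 to C7. Each of the two bonds that matter has a methylene carbon at one end, with the carbonyl carbon or the ring oxygen at the other. In the reaction C5-C6 breaks and C7-O2 breaks, which opens the ring and releases C6 with both its oxygens as carbon dioxide, where O2-C6 rises to a double bond. The four ring carbons left behind form an open-chain diene: C5-C4 and C1-C7 each rise to a double bond, and C4-C1 drops to a single bond. C5 and C7 are now its methylene ends.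

A card (a summary in numbers, counted over reactions of one class) of this reaction's class rests on 45 reactions that we have computed ourselves; each is, as drawn, a retro-hetero-Diels-Alder loss of carbon dioxide from a 3,6-dihydro-2-pyranone to a diene; without exception they start from a 3,6-dihydro-2-pyranone with groups at positions 4 and 5, neither of them an aryl or hetaryl group; in all they have 9 to 12 non-hydrogen atoms. Energies are electronic energies at ωB97M-V/def2-TZVP//B3LYP-D3(BJ)/def2-SVP in the gas phase; a barrier counts from the minimum at the reactant end of the path. Eight of ten barriers of the card lie between 36.4 kcal/mol and 50.5 kcal/mol; the median is 45.3 kcal/mol. For a member left out, the estimate by the others' median lies 3.3 kcal/mol from its calculated barrier on the mean; it comes within two kcal/mol for 58% of the members. Made without this reaction, the estimate is 45.4 kcal/mol. This reaction's own calculation finds a barrier of 34.6 kcal/mol. This reaction's barrier falls under the lower end of the span of eight of ten of the card's barriers. The estimate came out 10.8 kcal/mol too high, a miss larger than the card's mean error of 3.3 kcal/mol. At the saddle point, C5-C6 spans 1.69 Å to 1.80 Å over the card's middle eight tenths, is estimated at 1.75 Å and calculated at 1.66 Å; C7-O2 spans 2.14 Å to 2.22 Å over the card's middle eight tenths, is estimated at 2.19 Å and calculated at 2.15 Å.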